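Which bonds change in the step `C/[N:7]=[N+:3](\C)[N-:8]c1cccc(F)c1.C[C:4]#[CH:1]>>C[N:7]1[N:3](C)[N:8](c2cccc(F)c2)[CH:1]=[C:4]1C`, between which atoms, and what barrier does the calculation give for it?

In the azimine `C/[N:7]=[N+:3](\C)[N-:8]c1cccc(F)c1`, a methyl group sits on each of N7 and N3, and N8 carries a phenyl ring with a fluorine atom in the meta position. In `C[C:4]#[CH:1]`, which is propyne, C4 carries a methyl group and C1 a hydrogen atom. As drawn, from left to right, this step is a 1,3-dipolar cycloaddition of an azimine to an alkyne.

The three nitrogen atoms form an open chain with N3 in the middle, and N7 and N8 are its two ends. As drawn, N7 is joined to N3 by a double bond and N3 to N8 by a single bond. N3 bears the formal positive charge and N8 the formal negative charge. C4 and C1 are joined by a triple bond. The ends of the chain pair with the ends of that triple bond: the methyl-bearing N7 with the methyl-bearing C4, and the aryl-bearing N8 with C1, the carbon that bears hydrogen. Two bonds form, N7-C4 and N8-C1. N7-N3 drops to a single bond, and C4-C1 drops to a double bond. At the saddle point the reacting atoms N7, N3, N8, C1 and C4 form a ring of five atoms.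

The product `C[C:4]1=[CH:1][N:8](c2cccc(F)c2)[N:3](C)[N:7]1C` is neutral, with a new five-membered ring made of three nitrogen atoms and two carbon atoms, and its one ring double bond lies between C4 and C1.

The geometries come from B3LYP-D3(BJ)/def2-SVP; the barriers, electronic energies in the gas phase, count from the separated molecules. Between B3LYP-D3(BJ)/def2-SVP and B3LYP-D3(BJ)/def2-TZVP this step's barrier moves by +3.8 kcal/mol: from 14.6 kcal/mol to 18.4 kcal/mol. Of its class 255 steps are computed alike: for them that move has a median of +5.2 kcal/mol, and eight of ten lie between +3.7 kcal/mol and +6.3 kcal/mol: this step lies inside that span. Add the class's median to a barrier at B3LYP-D3(BJ)/def2-SVP: in eight of ten or more of these steps the sum lay within 1.5 kcal/mol of the barrier at B3LYP-D3(BJ)/def2-TZVP; on a next step of the class allow for as much. Tried on this step: 19.8 kcal/mol expected, 18.4 kcal/mol found at B3LYP-D3(BJ)/def2-TZVP: off by 1.4 kcal/mol, inside the allowance.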